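Here is the step as drawn: `[CH2:3]=[N+:5]=[N-:4].O=C1C=CC(=O)N1C[CH:8]=[CH2:7]>>O=C1C=CC(=O)N1C[C@H:8]1[CH2:3][N:5]=[N:4][CH2:7]1`. What sits on the reacting atoms? On the left you have diazomethane, where C3 carries two hydrogens and is double-bonded to N5, the central nitrogen with its formal positive charge, and N4 at the end of the chain carries the formal negative charge. Its partner is a maleimide whose ring nitrogen bears an allyl group. C7 is the methylene end of that allyl group, and C8 carries one hydrogen and the methylene attached to the imide nitrogen. As drawn, from left to right, this step is a 1,3-dipolar cycloaddition of a diazo compound to an alkene. Which bonds are new on the product side? C3-C8 forms, and N4-C7 forms. And which bonds are gone? As drawn, no bond breaks outright, but you do lose two double bonds: C3-N5 drops to a single bond, and C8-C7 drops to a single bond. What do you have on the right of the arrow? One molecule with a new five-membered ring of three carbons and two nitrogens, the nitrogens joined by a double bond. In that ring, C3 stands between N5 and C8, and C7 stands between N4 and C8. Neither N5 nor N4 carries a formal charge on this side. By reaction energy is meant the difference between the separate, relaxed molecules of the two sides; the energies are electronic, in the gas phase; both levels are run on one set of geometries, from B3LYP-D3(BJ)/def2-SVP. From B3LYP-D3(BJ)/def2-SVP to ωB97M-V/def2-TZVP this step's reaction energy goes from -36.9 kcal/mol to -41.0 kcal/mol: the reaction energy shifts by -4.1 kcal/mol. For this class (719 counted steps), shifts run from -7.4 kcal/mol to -4.4 kcal/mol in eight cases of ten, with a median of -5.9 kcal/mol; this step is among those counted and lies over that span. For a further step of this class, take 5.9 kcal/mol off the value at B3LYP-D3(BJ)/def2-SVP, and the result estimates that step's reaction energy at ωB97M-V/def2-TZVP; 1.5 kcal/mol is the margin, that span's farthest reach from its median; that margin is on the change of level alone. This step by the rule: -36.9 kcal/mol less 5.9 kcal/mol comes to -42.8 kcal/mol, where ωB97M-V/def2-TZVP gives -41.0 kcal/mol, a gap of 1.8 kcal/mol, outside the margin.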